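Which groups sit on or next to the reacting atoms of `COc1ccc([C@@H:9]([C:3]#[C:6]C)[O:1][S:7]C)cc1>>COc1ccc([CH:9]=[C:3]=[C:6](C)[S@:7](C)=[O:1])cc1`?

As drawn, from left to right, this step is a [2,3]-sigmatropic rearrangement of a propargylic sulfenate to an allenyl sulfoxide.

On the left, C9 carries a hydrogen, a benzene ring with a methoxy group para to C9, the oxygen O1 and the alkyne carbon C3. C3 is triply bonded to C6, and C6 bears a methyl group. O1 is singly bonded to the sulfur S7, and S7 bears a methyl group of its own. The reacting atoms make an open chain in this sulfenate, running C6, C3, C9, O1, S7, with carbon at one end and sulfur at the other.

What stands on the right? The molecule is an allenyl sulfoxide. C9, C3 and C6 are joined by two adjacent double bonds. C9 is one end of this allene and bears the hydrogen and the benzene ring. C6 is the other end and bears the methyl group and S7. The sulfur now carries three partners: C6, its methyl group and O1, which is doubly bonded to it.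

Which bonds differ between the two sides? C6-S7 is new and joins the two ends of the chain. C9-O1 is gone, and O1 stays attached to sulfur alone. C3-C9 rises to a double bond. C6-C3 drops to a double bond. O1-S7 rises to a double bond.

Where is the stereocentre drawn? On the left it is C9, with its configuration marked. On the right it is S7, with its configuration marked, and the allene carries no mark.

All energies are electronic energies in the gas phase; a reaction energy is the difference between the reactant and the product, each at its lowest located minimum; the geometries come from B3LYP-D3(BJ)/def2-SVP and stay the same at both levels. From B3LYP-D3(BJ)/def2-SVP to ωB97M-V/def2-TZVP this step's reaction energy goes from 2.7 kcal/mol to -3.2 kcal/mol: the reaction energy shifts by -5.9 kcal/mol; the two levels give the reaction energy opposite signs. Within the class, over 89 counted steps, shifts run from -9.2 kcal/mol to -6.7 kcal/mol in eight cases of ten, with a median of -7.8 kcal/mol; this step is among those counted and lies over that span. With a further step of this class in hand, take 7.8 kcal/mol off the value at B3LYP-D3(BJ)/def2-SVP, and the result estimates its reaction energy at ωB97M-V/def2-TZVP, allowing 1.4 kcal/mol (how far the span above reaches from its median); what the margin covers is the shift's spread among the counted steps, not the error of either level. Applied to this step, the rule turns 2.7 kcal/mol into -5.1 kcal/mol (less 7.8 kcal/mol), where ωB97M-V/def2-TZVP gives -3.2 kcal/mol; the difference, 1.9 kcal/mol, is outside the margin.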